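In `COC(=O)[C:9](S(C)(=O)=O)=[N+:5]=[N-:7].FC(F)(F)C[C:4]#[CH:6]>>COC(=O)[C@@:9]1(S(C)(=O)=O)[N:5]=[N:7][C:4](CC(F)(F)F)=[CH:6]1`, C9-C6 forms and N7-C4 forms, and nothing is drawn as broken. C9-N5 drops to a single bond, and C6-C4 drops to a double bond.

As drawn, from left to right, this step is a 1,3-dipolar cycloaddition of a diazo compound to an alkyne.

What does the diazo compound bring? In `COC(=O)[C:9](=[N+:5]=[N-:7])S(C)(=O)=O`, the carbon C9 is doubly bonded to N5, and N5 is doubly bonded to the terminal nitrogen N7. N5 carries a formal positive charge and N7 a formal negative charge. C9 bears no hydrogen. Its two other bonds go to the carbonyl carbon of a methyl ester group and to the sulfur of a methylsulfonyl group.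

What does the alkyne bring? In `[CH:6]#[C:4]CC(F)(F)F`, C4 and C6 are joined by a triple bond. C6 is the terminal carbon and carries one hydrogen. C4 carries a methylene group, and that methylene group carries a trifluoromethyl group.

Which end of one molecule is joined to which end of the other? The carbon end of the diazo unit, C9, is joined to the hydrogen-bearing alkyne carbon, C6. The nitrogen end, N7, is joined to the alkyne carbon with the methylene group, C4.

What is new in the product? `COC(=O)[C@:9]1(S(C)(=O)=O)[CH:6]=[C:4](CC(F)(F)F)[N:7]=[N:5]1` has a ring of five atoms, made up of C9, N5, N7, C4 and C6, and no atom in it carries a formal charge. C9 now bears four groups: the ester group, the methylsulfonyl group, N5 and C6. It is drawn with a defined configuration. C6 still has its hydrogen, and C4 still has its methylene group.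

In this class two molecules meet at the saddle point; level, geometries and harmonic frequencies: B3LYP-D3(BJ)/def2-SVP, gas phase; both barriers count from the separated molecules. Added here is the change in zero-point energy, the energy that a molecule's vibrations keep even at absolute zero. This reaction's barrier: 14.7 kcal/mol in electronic energy, 15.2 kcal/mol with zero-point energy; the correction is +0.5 kcal/mol. Over 227 counted reactions of the class: a median of +0.8 kcal/mol, +0.5 kcal/mol to +1.2 kcal/mol for four in five. For a further reaction of the class: its electronic barrier plus 0.8 kcal/mol, margin 0.4 kcal/mol: enough in at least four of five counted reactions. For this reaction the sum is 15.5 kcal/mol, the computed barrier 15.2 kcal/mol: a gap of 0.3 kcal/mol, inside the margin.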